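Channel 1, drawn as `CCCC1C[O:5][CH2:3]1>>CCC[C@H]1C[O+:5]=[C-:3]1.[H][H]`, has to break C3-H3a and C3-H3b and to form H3a-H3b. C3-O5 rises to a double bond in the drawn product, where C3 bears a negative formal charge and O5 a positive one. Both hydrogens that leave sit on one ring carbon, C3, which is bonded to the oxygen O5, and they appear on the product side as one molecule of dihydrogen.

Channel 2, drawn as `CCC[CH:4]1[CH2:3][O:5][CH2:6]1>>CCC[CH:4]=[CH2:6].[O:5]=[CH2:3]`, has its own labels: C4 is the ring carbon with the propyl chain, and C3 and C6 are the two ring carbons beside the oxygen O5. C4-C3 and O5-C6 break. C4-C6 rises to a double bond, and C3-O5 rises to a double bond. The reactant, `CCCC1COC1`, is a ring of four atoms, and on this product side its atoms make up `C=CCCC` beside `C=O`, optimised in one structure.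

One reactant, then, and two sets of bonds. How far has each changing bond come at each saddle point? How high is each barrier? In what do the two transition states differ?

What does the saddle point of channel 1 look like? H3a, H3b and C3 form a ring of three atoms there, and C3-O5 lies outside it. The optimised structure has an H3a-H3b distance of 0.93 Å at the transition state of channel 1. On the two bonds at C3: C3-H3b at the transition state of channel 1, 1.76 Å, is longer than C3-H3a, 1.27 Å.

How far has each of these bonds come? Bond orders are Wiberg bond orders in the IAO basis, at B3LYP-D3(BJ)/def2-SVP on the data set's geometries. For the three bonds around the hydrogens: H3a-H3b has made 39% of its change in bond order at the transition state of channel 1, C3-H3a has made 42% of its change in bond order, and C3-H3b has made 49% of its change in bond order. For the pair that shares H3a: at the transition state of channel 1, C3-H3a and H3a-H3b are about equally far along.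

And channel 2? C4, C3, O5 and C6 form a ring of four atoms at its saddle point. The computed structure has lengths of 1.88 Å for C4-C3 and 2.04 Å for O5-C6 at the transition state of channel 2. On the progress of these two bonds: C4-C3 has made 54% of its change in bond order, and O5-C6 has made 74% of its change in bond order.

How high are the two barriers? Energies are given in electronic energy at ωB97X-D3/def2-TZVP in the gas phase, unless something else is named, and a barrier is counted from the reactant as the data set optimised it. The energies at ωB97X-D3/def2-TZVP are those of the data set of Grambow, Pattanaik and Green; the set checked for each saddle point that the motion of the imaginary mode fits the bonds that change and reports no path followed down from any of them; bond orders, charges and any energy named at B3LYP-D3(BJ)/def2-SVP are ours, on the data set's geometries. For this pair of channels, going from channel 1 to channel 2 lowers the barrier in electronic energy at ωB97X-D3/def2-TZVP in the gas phase (above the reactant as the data set optimised it) by 20.1 kcal/mol, from 91.1 kcal/mol to 71.0 kcal/mol. Channel 2 has the lower barrier of the two channels told here.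

Where does each saddle point stand between its two sides? The transition state of channel 1 is central, and the transition state of channel 2 is late.

And what of the two product sides? The reaction energy in electronic energy at ωB97X-D3/def2-TZVP in the gas phase (between the two sides as the data set optimised them) on channel 1, 74.2 kcal/mol, is higher than that on channel 2, 9.5 kcal/mol.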